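How far along its path does the saddle point of this cycloaddition lie, and where does that place the step among others of its class?

The bonds to be made and broken are named by the atom labels of the drawn reaction: `Cc1cccc([C:9]#[N+:7][S-:8])c1.C[C:3]#[CH:5]>>Cc1cccc(-[c:9]2[n:7][s:8][cH:5][c:3]2C)c1`. The step drawn here, read from left to right, is a 1,3-dipolar cycloaddition of a nitrile sulfide to an alkyne.

Two bonds form in the same step, C9-C3 and S8-C5. No bond breaks outright: C9-N7 and C3-C5 are each drawn as a triple bond on the left and as a bond of the new ring on the right.

The left-hand partner, `Cc1cccc([C:9]#[N+:7][S-:8])c1`, is a nitrile sulfide: a chain of C9, N7 and S8, with a formal positive charge on N7 and a formal negative charge on S8. C9 carries a benzene ring, and that ring carries a methyl group meta to C9. S8 stands at the end of the chain and bears no substituent.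

The other partner, `C[C:3]#[CH:5]`, is propyne, a terminal alkyne. Its triple bond lies between C3 and C5. C3 carries a methyl group, and C5 carries one hydrogen. The reaction thus holds two methyl groups, one on the benzene ring, away from the reacting atoms, and one directly on C3.

The new bonds join the two ends of the chain to the two ends of the triple bond: C9 to the methyl-bearing C3, and S8 to the hydrogen-bearing C5. N7 stays the neighbour of both C9 and S8, and C3 stays the neighbour of C5.

The product, `Cc1cccc(-[c:9]2[n:7][s:8][cH:5][c:3]2C)c1`, is an isothiazole. Its five-membered ring holds three carbons, one nitrogen and one sulfur. Read round the ring, the atoms run S8, N7, C9, C3, C5 and back to S8. The formal charges drawn on N7 and S8 are gone. C9 keeps the benzene ring, C3 keeps its methyl group and C5 keeps its hydrogen, so the two carbon substituents stand on neighbouring ring atoms, while N7 and S8 carry none.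

Energies are electronic, at B3LYP-D3(BJ)/def2-SVP in the gas phase, counted from the complex of the two partners; how far a bond has come means the share made of its change in Wiberg bond order between the path's two ends. 16.6 kcal/mol is the barrier, -69.6 kcal/mol the reaction energy. The saddle point in numbers: C9-C3 2.32 Å (bond order 0.23) and S8-C5 2.65 Å (bond order 0.26). 21%: so far, on the mean, the two forming bonds have come at the saddle point; over 205 steps of the class, computed alike, the median is 18%, and the middle eight tenths run from 16% to 20%: this step lies at the upper edge of that span, within a point of its end. Halved at the median of their reaction energies, -75.4 kcal/mol, these steps show a median of 17% at the saddle points of the more downhill half and of 19% in the other half: in this class the bonds have come less far at the saddle points of the more downhill steps; this step is of the less downhill half. Three classes computed alike, in the order of their median reaction energies, each with that median and with the median of how far the bonds have come at its saddle points: this step's class, 205 steps: -75.4 kcal/mol, 18%; a 1,3-dipolar cycloaddition of an azimine to an alkene, 45 steps: -26.9 kcal/mol, 39%; a 1,3-dipolar cycloaddition of nitrous oxide to an alkene, 71 steps: +0.9 kcal/mol, 42%. On a next step of this step's class allow for 2 points to either side of the class's median: eight of ten or more of its steps lie within that; less far the more downhill that next step is. For steps of this kind the more reliable ωB97M-V/def2-TZVP puts the reaction energy about 8 kcal/mol lower than B3LYP-D3(BJ)/def2-SVP does, which would make it about -78 kcal/mol for this step. At ωB97M-V/def2-TZVP the median reaction energy for this step's class would be about -83 kcal/mol in place of -75.4 kcal/mol. At ωB97M-V/def2-TZVP the median reaction energy for the 1,3-dipolar cycloaddition of nitrous oxide to an alkene would be about -5 kcal/mol in place of +0.9 kcal/mol, so over half of the steps counted for it are downhill, not uphill.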